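Exam question: in the step `[BH3-:1][NH3+:7].N#Cc1cccc([C:9](C2CC2)=[O:5])c1>>[BH2:1][NH2:7].N#Cc1cccc([C@@H:9](C2CC2)[OH:5])c1`, which bonds change between which atoms, what barrier does it have in each of two calculations, and what allowance does it offer for a next step of its class?

B1 in `[BH3-:1][NH3+:7]` carries three hydrogens, H1 among them, and a single bond to N7, and N7 carries three hydrogens, H7 among them; the drawing puts a formal negative charge on B1 and a formal positive charge on N7. In `N#Cc1cccc([C:9](=[O:5])C2CC2)c1`, C9 is the carbonyl carbon, double-bonded to O5, and its two other neighbours are a cyclopropyl ring of three carbons and a benzene ring, which carries a cyano group meta to C9. The step drawn here, read from left to right, is a transfer of two hydrogens from an amine borane to a carbonyl group. The carbon end of the carbonyl group takes H1 from boron: B1-H1 breaks and H1-C9 forms. The oxygen end takes H7 from nitrogen: H7-N7 breaks and H7-O5 forms. C9-O5 drops to a single bond. New in `N#Cc1cccc([C@H:9]([OH:5])C2CC2)c1` are the hydroxyl group on C9, with the former H7 on O5, and the former H1 on C9, which now bears four different groups and is drawn with one configuration. In `[BH2:1][NH2:7]`, B1 and N7 each bear two hydrogens and the formal charges of the reactant are gone.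

On geometries from B3LYP-D3(BJ)/def2-SVP throughout: electronic energies in the gas phase, with barriers from the separated molecules. This step's barrier is 2.3 kcal/mol at B3LYP-D3(BJ)/def2-SVP and 7.6 kcal/mol at ωB97M-V/def2-TZVP: it moves by +5.3 kcal/mol. The 53 steps of its class computed alike show +5.4 kcal/mol in the median for that change, eight of ten between +5.1 kcal/mol and +6.2 kcal/mol: this step lies inside that span. In eight of ten or more of these steps the class's median, added to the barrier at B3LYP-D3(BJ)/def2-SVP, gave the barrier at ωB97M-V/def2-TZVP to within 0.8 kcal/mol: on a next step of the class computed alike allow for that much. With nothing added this step's barriers at B3LYP-D3(BJ)/def2-SVP and at ωB97M-V/def2-TZVP lie 5.3 kcal/mol apart; once the median is added the distance is 0.1 kcal/mol (the sum: 7.7 kcal/mol): within the allowance. The 53 steps counted include this step.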